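Notes to self on one step, forecast against calculation. What the forecaster could see: the structures, the bonds that change, the level, the medium and what was asked. What it could not see: any number from the calculation.

The step as drawn is `CC(C)[S:8][O:1][CH2:9][C:3]#[C:2]C1CCC1>>CC(C)[S@:8](=[O:1])[C:2](C1CCC1)=[C:3]=[CH2:9]`.

The step drawn here, read from left to right, is a [2,3]-sigmatropic rearrangement of a propargylic sulfenate to an allenyl sulfoxide.

Reading the left side: S8 carries the isopropyl group and is joined to O1. O1 is joined to the methylene carbon C9, C9 is joined to C3, and C3 is joined to C2 by a triple bond. C2 bears the cyclobutyl ring, four carbons in all. On the right, S8 is joined to C2 and carries O1 through a double bond. The carbon chain now reads C2, C3, C9 with two double bonds in a row, so C3 is the central carbon of an allene and C9 is a terminal methylene. The drawing asks for these changes: C2-S8 forms and C9-O1 breaks. C3-C9 rises to a double bond, O1-S8 rises to a double bond, and the C2-C3 triple bond is drawn as a double bond on the right. The isopropyl group and the cyclobutyl ring stay on S8 and C2 on both sides.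

Now the forecast. The forecaster pictured all of this as one cyclic motion through S8, O1, C9, C3 and C2, with no intermediate. It reasoned that the sulfur-oxygen link of the sulfenate was weak. It also reasoned that the strong sulfur-oxygen double bond of the sulfoxide would make the step strongly downhill. From that the forecaster inferred a transition state resembling the reactant, and it called the transition state early. It expected C2-S8 to be still long at that point, well beyond a normal single bond. It expected C9-O1 to be stretched only part of the way. The forecaster judged that a five-membered cyclic array would cost little, and that the pull toward the sulfoxide would make the barrier easy to pass.

Now the calculation, beginning with the geometry and the breaking bond. The reactant end of the path has C9-O1 measuring 1.43 Å at the reactant end of the path, and the optimised transition state has C9-O1 measuring 1.92 Å at the transition state.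

The forecast of 1.95 Å for C9-O1 turned out 0.03 Å too long, which counts as a hit.

On the other side of the ring, the same structure has C2-S8 measuring 2.33 Å.

The forecast of 2.35 Å for C2-S8 turned out 0.02 Å too long, which counts as a hit.

The sulfoxide at the far end has C2-S8 measuring 1.85 Å at the product end of the path.

How far have the bonds come? By bond order is meant the Wiberg bond order in the IAO basis, by charge the IAO charge, at B3LYP-D3(BJ)/def2-SVP. The transition state carries a bond order of 0.38 for C2-S8 at the transition state and a bond order of 0.45 for C9-O1. For the neighbouring bonds the computed values are a bond order of 2.29 for C2-C3, a bond order of 1.44 for C3-C9 and a bond order of 1.13 for O1-S8. In terms of progress, C2-S8 has covered 47% of the way to its product bond order, and C9-O1 has covered 53% of the way to its product bond order. Averaged over the pair, the two forming and breaking bonds have made 50% of their change in bond order on average, and the calculation adds a synchronicity of 0.94 at the transition state.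

The blind forecast that the transition state would be early does not hold: the transition state is central.

Next the two atoms of the sulfur-oxygen link. The reactant has a charge of 0.29 e on S8 at the reactant end of the path and a charge of -0.50 e on O1. The saddle point has a charge of 0.64 e on S8 at the transition state and a charge of -0.66 e on O1.

Last comes the energy. The setting, unless another is named: electronic energy, ωB97M-V/def2-TZVP//B3LYP-D3(BJ)/def2-SVP, the gas phase, with a barrier measured from the minimum at the reactant end of the path. The path runs in one stage. The two ends are separated by a reaction energy of -2.2 kcal/mol between the minima at the two ends of the path, in electronic energy at ωB97M-V/def2-TZVP//B3LYP-D3(BJ)/def2-SVP in the gas phase. At this level, the step is less downhill than the forecaster expected. The climb to the saddle point appears in the calculation as a barrier that comes to 23.6 kcal/mol above the minimum at the reactant end of the path, in electronic energy at ωB97M-V/def2-TZVP//B3LYP-D3(BJ)/def2-SVP in the gas phase.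

The blind forecast of 17.0 kcal/mol for the barrier in electronic energy above the minimum at the reactant end of the path at ωB97M-V/def2-TZVP//B3LYP-D3(BJ)/def2-SVP in the gas phase turned out 6.6 kcal/mol too low.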